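The question is which two ring closures are open to `C#[N+][CH2-]` and `C=CC1CCC1`, and how the two paths compare at their transition states.

Begin with the groups on the reacting atoms. In `[CH:9]#[N+:7][CH2-:1]`, three heavy atoms form a chain. C9 bears one hydrogen and a triple bond to N7, N7 bears the formal positive charge, and C1 is a methylene end with the formal negative charge. The other molecule, `C=CC1CCC1`, has a vinyl group on a four-membered carbon ring. In `C1CC([CH:3]=[CH2:2])C1`, C3 carries one hydrogen and that ring as a cyclobutyl group, while C2 is a methylene end with only hydrogens on it. The chain has two ends and the double bond has two carbons, and there are two ways to pair them.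

Path 2 is drawn as `[CH:9]#[N+:7][CH2-:1].C1CC([CH:3]=[CH2:2])C1>>C1CC([C@H:3]2[CH:9]=[N:7][CH2:1][CH2:2]2)C1`. Here C9-C3 forms and C1-C2 forms. In the product, `[CH:9]1=[N:7][CH2:1][CH2:2][C@H:3]1C1CCC1`, the carbon with the cyclobutyl group is bonded directly to C9, the carbon of the new carbon-nitrogen double bond.

Path 1 is drawn as `[CH:9]#[N+:7][CH2-:1].C1CC([CH:3]=[CH2:2])C1>>C1CC([C@H:3]2[CH2:1][N:7]=[CH:9][CH2:2]2)C1`. Here C9-C2 forms and C1-C3 forms. In the product, `[CH:9]1=[N:7][CH2:1][C@H:3](C2CCC2)[CH2:2]1`, the carbon with the cyclobutyl group is bonded to C1, and C2 stands between it and C9.

C3-C2 drops to a single bond on both paths. Each product has a five-membered ring with one nitrogen in it and carries no formal charges. The two products differ only in where the cyclobutyl group stands on that ring.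

Three questions are open. How far has each new bond come at its transition state? What barrier does each path have? Do the two products differ in reaction energy?

Start with the bonds. The bond orders are of Wiberg's kind, in the IAO basis, at B3LYP-D3(BJ)/def2-SVP. In the pairing that joins C9 to C3, C9-C3 has made 24% of its change in bond order at the transition state of path 2, and C1-C2 has made 26% of its change in bond order. Read as a pair, C1-C2 and C9-C3 are about equally far along at the transition state of path 2. The other pairing joins C9 to C2, and there C9-C2 has made 26% of its change in bond order at the transition state of path 1, while C1-C3 has made 24% of its change in bond order. Here too, at the transition state of path 1, C9-C2 and C1-C3 are about equally far along. Set side by side, the two paths are about the same in the mean share of their change in bond order that the two forming bonds have made and the synchronicity, all at the transition state. As for the position of the saddle point along each path, the transition state is early in both paths.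

Energies come next. Energies are given in electronic energy at ωB97M-V/def2-TZVP//B3LYP-D3(BJ)/def2-SVP in the gas phase and a barrier is counted from the separated molecules, unless something else is named. With both paths starting from the same two molecules, the barrier in electronic energy above the separated molecules at ωB97M-V/def2-TZVP//B3LYP-D3(BJ)/def2-SVP in the gas phase on path 2, 7.0 kcal/mol, and that on path 1, 7.8 kcal/mol, are about the same. Put as a gap, the barrier in electronic energy above the separated molecules at ωB97M-V/def2-TZVP//B3LYP-D3(BJ)/def2-SVP in the gas phase of path 1 and that of path 2 lie 0.8 kcal/mol apart, which counts as about the same. For the verdict, path 2 and path 1 lie too close to name a winner.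

The two ring products remain to be compared, and for them the reaction energy in electronic energy between the separate, relaxed molecules of the two sides at ωB97M-V/def2-TZVP//B3LYP-D3(BJ)/def2-SVP in the gas phase on path 2, -76.3 kcal/mol, and that on path 1, -76.9 kcal/mol, are about the same. Last, the method behind the optimised structures has its own pair of barriers: the barrier in electronic energy above the separated molecules at B3LYP-D3(BJ)/def2-SVP in the gas phase on path 2, 4.5 kcal/mol, and that on path 1, 5.0 kcal/mol, are about the same.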